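`c1ccc([C:9]#[N+:1][CH2-:2])cc1.COC(=O)OC[C:5]#[CH:7]`

Reading the drawing for my own later use: at one end of the ylide, C9 carries a phenyl group; at the other end, C2 is a bare methylene with two hydrogens; N1 sits between them. On the alkyne, C7 is the terminal carbon with its one hydrogen, and C5 is the inner carbon, bearing a methylene whose oxygen leads into a methyl carbonate group. The reaction as drawn: `c1ccc([C:9]#[N+:1][CH2-:2])cc1.COC(=O)OC[C:5]#[CH:7]>>COC(=O)OC[C:5]1=[CH:7][C:9](c2ccccc2)=[N:1][CH2:2]1`. As drawn, from left to right, this step is a 1,3-dipolar cycloaddition of a nitrile ylide to an alkyne.

The left side is two separate molecules. `[CH2-:2][N+:1]#[C:9]c1ccccc1` is the nitrile ylide, a chain of C9, N1 and C2 with a formal plus on N1 and a formal minus on C2, and its carbon-nitrogen bond at the phenyl end is drawn triple. `[CH:7]#[C:5]COC(=O)OC` is the alkyne partner, neutral, with its triple bond between C7 and C5. The right side is one molecule, `COC(=O)OC[C:5]1=[CH:7][C:9](c2ccccc2)=[N:1][CH2:2]1`: a neutral five-membered ring made of C5, C7, C9, N1 and C2, with one nitrogen in it. Two bonds form. C9-C7 joins the phenyl-bearing carbon to the terminal alkyne carbon, and C2-C5 joins the methylene carbon to the carbon with the carbonate arm. Nothing is drawn as cut apart. C7-C5 is drawn double in the product, and the carbon-nitrogen bond at the phenyl end is drawn double there too. The formal charges on N1 and C2 are gone from the product.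

The energies are electronic, in the gas phase; by reaction energy is meant the difference between the separate, relaxed molecules of the two sides; the two levels differ in how the energy is computed, not in the structures: the geometries are those of B3LYP-D3(BJ)/def2-SVP. The reaction energy of this step is -94.5 kcal/mol at M06-2X/def2-TZVP, -99.1 kcal/mol at ωB97M-V/def2-TZVP, a shift of -4.6 kcal/mol. Within the class, over 296 counted steps, the median shift is -4.8 kcal/mol and eight of ten fall between -5.7 kcal/mol and -4.2 kcal/mol; this step, one of those counted, lies inside that span. For a further step of this class, the reaction energy at ωB97M-V/def2-TZVP is estimated as the one at M06-2X/def2-TZVP less 4.8 kcal/mol; 0.9 kcal/mol is the margin (how far that span reaches from its median); the margin tells how well the one level can stand in for the other in this class, not how accurate either is. Applied to this step, the rule turns -94.5 kcal/mol into -99.3 kcal/mol (less 4.8 kcal/mol); the value computed at ωB97M-V/def2-TZVP is -99.1 kcal/mol, 0.2 kcal/mol away, inside the margin.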